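Two bonds break and two form in `COc1ncc[c:9](=[O:1])[nH:4]1.[OH2:6]>>COc1ncc[c:9]([OH:1])[n:4]1.[OH2:6]`: H4-N4 and O6-H6 break, while H4-O6 and O1-H6 form. The step drawn here, read from left to right, is a tautomerisation by a 1,3-proton shift over one relay molecule. Partner A is `COc1ncc[c:9](=[O:1])[nH:4]1`, which bears O1, H4, N4 and C9, and partner B is `[OH2:6]`, which bears O6 and H6.

The ring has six atoms, two of them nitrogen. N4 carries H4 and stands next to C9, and C9 carries O1 as a carbonyl oxygen. In the product, C9-O1 drops to a single bond. On the other side of N4 sits the ring carbon with the methoxy group. Partner B takes H4 onto O6 and hands H6 to O1.

How stretched are these bonds at the saddle point? How far has each one come? Does H6 leave O6 as it arrives on O1? And which partner gives electrons?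

The optimised transition state has 1.14 Å for H4-O6 and 1.34 Å for O1-H6 and 1.39 Å for H4-N4 and 1.12 Å for O6-H6 at the transition state. For comparison, the starting molecules have H4-N4 at 1.03 Å at the reactant end of the path and O6-H6 at 0.98 Å. By bond order is meant the Wiberg bond order in the IAO basis, by charge the IAO charge. On the nitrogen side, H4-N4 stands at 61% of its change in bond order at the transition state, and H4-O6 stands at 61% of its change in bond order. On the side of H6, O1-H6 stands at 38% of its change in bond order, and O6-H6 stands at 38% of its change in bond order. Along the path O1-H6 and O6-H6 change together. On average the four forming and breaking bonds stand at 50% of their change in bond order at the transition state, and this is a central transition state. The path runs in one stage.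

As for the electrons, partner B has given up 0.12 e of charge at the transition state, and partner A has taken up 0.12 e of charge at the transition state. The oxygen of partner B goes from a charge of -0.76 e on O6 at the reactant end of the path to a charge of -0.62 e on O6 at the transition state.

Now the energy. Unless something else is named, barriers are counted from the separated molecules and given in electronic energy, in a conductor-like polarizable continuum model of water, at B3LYP-D3(BJ)/ma-def2-SVP (with p functions on hydrogen); the geometries were optimised in that medium too. How high is the climb? The calculation gives a 9.7 kcal/mol barrier above the separated molecules, in electronic energy at B3LYP-D3(BJ)/ma-def2-SVP (with p functions on hydrogen) in a conductor-like polarizable continuum model of water.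

What does it cost to bend each partner into shape? The electronic distortion energy of partner B at B3LYP-D3(BJ)/ma-def2-SVP (with p functions on hydrogen) in a conductor-like polarizable continuum model of water, 11.1 kcal/mol, is smaller than that of partner A, 40.6 kcal/mol. Against this stands an electronic interaction energy of -41.9 kcal/mol between the two distorted partners at the transition state at B3LYP-D3(BJ)/ma-def2-SVP (with p functions on hydrogen) in a conductor-like polarizable continuum model of water.

Where does the step end? It closes with a 6.4 kcal/mol reaction energy between the separate, relaxed molecules of the two sides, in electronic energy at B3LYP-D3(BJ)/ma-def2-SVP (with p functions on hydrogen) in a conductor-like polarizable continuum model of water.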